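We have on the board a short carbon chain: a methine carbon carrying a methyl group, an aminomethyl group and an alkyne whose outer carbon bears an amino group. Drawn in full, the step is `C[CH:5]([C:2]#[C:3][NH2:7])[CH2:8]N>>C/[CH:5]=[C:2](\[C-:3]=[NH2+:7])[CH2:8]N`. The aminomethyl group changes its place of attachment: C8-C2 forms and C5-C8 breaks, and three of the labelled atoms form a ring at the transition state.

The Wiberg bond orders (IAO basis, at B3LYP-D3(BJ)/def2-SVP) of the bonds that change, each at the reactant end of the path, at the transition state and at the product end: C8-C2 0.01, 0.43, 0.99; C5-C8 0.95, 0.35, 0.01; N7-C3 1.19, 1.33, 1.61; C2-C3 2.68, 1.88, 1.12; C5-C2 1.04, 1.32, 1.76.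

C8 is the methylene carbon of the aminomethyl group, C5 the methine carbon it leaves and C2 the inner alkyne carbon that receives it; of the bonds that form or break, C5-C8, which breaks, has come furthest at the transition state, 64% of its change in bond order, and C8-C2, which forms, least, 43%. The synchronicity at the transition state is 0.80: it is counted only over the bonds that form or break (C8-C2 and C5-C8), not over those that only change their order, and 1 would mean that all of them have gone through the same share of their change in bond order. The transition state has a single imaginary frequency of 613i cm-1; of the stretching of the two forming and breaking bonds in that mode C8-C2 makes up the largest share, 84%.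

Atom by atom, the IAO charge, at B3LYP-D3(BJ)/def2-SVP, in e at the reactant end of the path, the transition state, the product end: N7 -0.48, -0.42, -0.33; C3 0.01, -0.17, -0.19; C2 -0.14, -0.16, -0.06; C8 -0.11, -0.09, -0.14; C5 -0.11, -0.09, -0.07.

C3 is the outer alkyne carbon, placed between C2 and the amino nitrogen N7, and in the product it is drawn with a formal negative charge beside a positively charged nitrogen. In the calculation, the largest shift toward negative charge among the labelled atoms on the way to the transition state is C3's: 0.18 e. The Wiberg orders of an atom's own changing bonds, summed at the reactant end of the path, then at the transition state, then at the product end: C3 (N7-C3 and C2-C3): 3.87, 3.21, 2.73, with a value at the transition state that is neither its lowest nor its highest by as much as 0.10.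

For the migration of the aminomethyl group from the methine carbon to the alkyne carbon, we write down a 73.5 kcal/mol barrier in electronic energy above the minimum at the reactant end of the path at ωB97M-V/def2-TZVP//B3LYP-D3(BJ)/def2-SVP in the gas phase.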